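In `CS[CH:5]=[C:8]=O.CO[C:1](OC)=[CH2:3]>>CO[C:1]1(OC)[C:8](=O)[C@H:5](SC)[CH2:3]1`, C5-C3 and C8-C1 have to be made, while C5-C8 and C1-C3 each drop to a single bond. As drawn, from left to right, this step is a [2+2] cycloaddition of a ketene with an alkene to a cyclobutanone.

What does the ketene bring to the step? In `CS[CH:5]=[C:8]=O` the carbon C8 stands between two double bonds, one to oxygen and one to C5. C8 bears no hydrogen. C5 bears one hydrogen and a methylthio group, attached through sulfur. The carbon-oxygen double bond at C8 is drawn on both sides of the arrow, and the methylthio group stays on C5.

What does the alkene bring? In `[CH2:3]=[C:1](OC)OC` the double bond C1-C3 joins two unlike ends. C1 bears two methoxy groups, each attached through oxygen, and no hydrogen. C3 is a methylene end with two hydrogens. Neither methoxy group has a bond on the list of changes.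

Which atom meets which? The labels pair C5 with C3 and C8 with C1. C1 and C8, neither of which bears hydrogen, become neighbours. So do C3 and C5, which both bear hydrogen.

What is new in the product? The structure `CO[C:1]1(OC)[CH2:3][C@@H:5](SC)[C:8]1=O` has a ring of four carbons, in the order C1, C8, C5, C3. The ring carries its ketone at C8 and both methoxy groups at C1. C3 is now a ring methylene, and C5, drawn with a defined configuration, bears its hydrogen and the methylthio group.

Counted from the separated molecules; in this class two molecules meet at the saddle point; all at B3LYP-D3(BJ)/def2-SVP, geometries and harmonic frequencies too, as ideal gases at 298.15 K and 1 atm each. From electronic to Gibbs free energy a barrier adds three changes: zero-point energy, thermal enthalpy, and entropy times minus the temperature. In electronic energy 20.1 kcal/mol, in free energy 35.9 kcal/mol: this reaction's correction comes to +15.8 kcal/mol. Two molecules become one unit at the saddle point, so free motion turns into vibration: the entropy term alone comes to +15.5 kcal/mol. In the 86 reactions counted for this class the median correction is +14.1 kcal/mol, four in five from +12.9 kcal/mol to +14.9 kcal/mol; here it lies over that range. A margin of 1.2 kcal/mol around the electronic barrier plus 14.1 kcal/mol took in at least four in five of these reactions: keep it for a further reaction. Here: 20.1 kcal/mol plus 14.1 kcal/mol makes 34.2 kcal/mol, against 35.9 kcal/mol computed: 1.7 kcal/mol apart, outside the margin. This step's electronic barrier is better taken from ωB97M-V/def2-TZVP, which on the same geometries gives 28.8 kcal/mol.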